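What bonds change in the step `[H]/[N:6]=[C:7](\C)N.C[CH:2](C)[CH2:8]N>>C[C:2](C)=[CH:8]N.C[CH:7](N)[NH2:6]`, how is its barrier corrected, and what margin does a further step of its class call for?

In the amidine `[H]/[N:6]=[C:7](\C)N`, C7 carries a methyl group and an amino group beside its double bond to N6, and N6 carries one hydrogen. In the primary amine `C[CH:2](C)[CH2:8]N`, C8 carries an amino group, H8 and a second hydrogen, and its neighbour C2 carries two methyl groups and H2.

The class of this step gathers steps that start from two molecules, drawn from a public data set and recomputed at one level, in each of which, as here, a carbon-hydrogen bond forms, a hydrogen-nitrogen bond forms, two carbon-hydrogen bonds break, a carbon-carbon single bond becomes a double bond and a carbon-nitrogen double bond becomes a single bond. Of a structure only the changing bonds, and which of them have an atom in common, decide on membership; 9 non-hydrogen atoms is the largest member's size.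

On the amine, H8-C8 breaks and H2-C2 breaks, at two neighbouring carbons. On the amidine, C7-H8 forms at the carbon and N6-H2 forms at the nitrogen. C2-C8 rises to a double bond, and C7-N6 drops to a single bond. The reacting atoms H2, C2, C8, H8, C7 and N6 form a ring of six atoms at the saddle point. New in `C[C:2](C)=[CH:8]N` is the double bond between two carbons: C2 now bears two methyl groups, and C8 bears an amino group and one hydrogen. New in `C[CH:7](N)[NH2:6]` are the two bonds to hydrogen: C7 now bears a methyl group, an amino group, N6 and the former H8, and N6 is a second amino group with the former H2 and its original hydrogen.

The two barriers are taken from the separated molecules; one level serves throughout, B3LYP-D3(BJ)/def2-SVP, for geometries and harmonic frequencies too; free energies are for ideal gases at 1 atm each, 298.15 K; in this class two molecules meet at the saddle point. Three terms lead from the electronic barrier to the free energy of activation: zero-point energy, thermal enthalpy, and minus the temperature times the entropy, each as a change. In free energy the barrier of this step reads 57.3 kcal/mol, in electronic energy 47.9 kcal/mol: they differ by the correction, +9.4 kcal/mol. +13.1 kcal/mol is the entropy term by itself: where two molecules moved and turned freely, one unit does so at the saddle point, and the rest has become vibration. Counted over 43 of the class's steps, the correction has a median of +8.6 kcal/mol; the middle four fifths reach from +7.4 kcal/mol to +9.4 kcal/mol; the step told here lies at the upper end of that range. The rule to carry over: electronic barrier plus 8.6 kcal/mol gives the barrier in free energy, within 1.2 kcal/mol for at least four in five counted steps. 47.9 kcal/mol plus 8.6 kcal/mol makes 56.5 kcal/mol; computed: 57.3 kcal/mol; the gap, 0.8 kcal/mol, lies inside the margin. With the geometries unchanged, a better level, ωB97M-V/def2-TZVP, gives this step an electronic barrier of 60.4 kcal/mol.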